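In what ring of atoms do the bonds change? At the saddle point of `C[CH2:3][C@H:9](N)[C@@H:8](N)[CH:6]=O>>N/[CH:9]=[CH:8]/N.C[CH2:3][CH:6]=O` the reacting atoms C3, C6, C8 and C9 form a ring of four. The class of this step gathers steps that start from one molecule, drawn from two public data sets and recomputed at one level, in each of which, as here, a carbon-carbon bond forms, two carbon-carbon bonds break and a carbon-carbon single bond becomes a double bond. Membership goes by the changing bonds and by which of them share an atom, not by what else the molecule bears; the largest member has 10 non-hydrogen atoms.

What is the starting molecule? It is `C[CH2:3][C@H:9](N)[C@@H:8](N)[CH:6]=O`, an open chain of five carbons with an aldehyde group at one end and a methyl group at the other. C8 and C9 are neighbouring stereocentres, and each bears one amino group and one hydrogen.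

What stands at the other two reacting atoms? C6 is the aldehyde carbon, bonded to oxygen and to one hydrogen and joined to C8. C3 is a methylene carbon, bonded to the methyl group and joined to C9.

Which bonds change? C8-C6 breaks and C9-C3 breaks. C3-C6 forms in the same step, and C8-C9 rises to a double bond.

What results? Two molecules: `CCC=O`, propanal, in which the aldehyde carbon now bears the ethyl group, and `N/C=C/N`, a diaminoethene, in which each carbon of the double bond bears one amino group and one hydrogen, the amino groups drawn trans.

In this class one molecule passes through the saddle point; level, geometries and harmonic frequencies: B3LYP-D3(BJ)/def2-SVP, gas phase; both barriers count from the minimum at the reactant end of the path. At absolute zero the vibrations still hold energy, the zero-point energy; its change up to the saddle point corrects the electronic barrier. For this step the calculation gives 66.8 kcal/mol in electronic energy and 64.8 kcal/mol with zero-point energy: its correction is -2.0 kcal/mol. 406 steps of the class are counted: their median correction is -2.8 kcal/mol, and four of five run from -3.8 kcal/mol to -2.0 kcal/mol; this step's correction lies at the upper end of that range. To estimate a further step of this class, take 2.8 kcal/mol off its electronic barrier and expect to be within 1.0 kcal/mol, as for at least four in five counted steps. On this step the rule predicts 64.0 kcal/mol, the calculation finds 64.8 kcal/mol, 0.8 kcal/mol away, inside the margin.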